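Note to self on the methyl shift, forecast against calculation. The forecaster could see the two drawn structures, the list of bonds that change, and which quantities were asked for. It could not see a single energy, length or bond order from the calculation.

The structures first. The reactant is `C[C:2](C[C:3](N)([OH:7])[CH3:8])=[O:5]` and the product is `C[C:2](C[C:3](N)=[O:7])([OH:5])[CH3:8]`. The methyl carbon C8 sits on C3, which also carries the amino group and the hydroxyl oxygen O7 with its proton H7. One methylene further along sits the ketone carbon C2 with its oxygen O5. In the step, C3-C8 breaks and C8-C2 forms. Alongside that, O7-H7 breaks and O5-H7 forms. On the drawing, C3-O7 rises to a double bond and C2-O5 drops to a single bond. The reacting atoms C3, C8, C2, O5, H7 and O7 make a ring of six atoms at the transition state.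

Now the forecast, retold briefly. The forecaster reasoned that the cost of the step would lie in the migrating methyl group. It argued that a saturated methyl should bridge two carbons poorly, with both partial carbon-carbon bonds expected to be long and weak. The forecaster thought the amino group on C3 would help somewhat by pushing electron density toward the new carbonyl, and it thought the loss of the proton from O7 would be coupled to the departure of the methyl. The forecaster judged that the difficulty of the bridging methyl should outweigh these aids, so a costly barrier was expected. For the geometry, the forecaster pictured C8 placed close to symmetrically between C3 and C2, and it expected C3-C8 to be the slightly shorter of the two because it took the step to be exothermic. The proton was expected to be partway across, with O7-H7 visibly stretched. From exothermicity plus a near-symmetric methyl, the forecaster concluded that the transition state would be central.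

On to the geometry of the optimised saddle point, starting with the carbon-carbon bond that is given up. The reference value is C3-C8 measuring 1.54 Å at the reactant end of the path, and the saddle point has C3-C8 measuring 2.28 Å at the transition state. The forecast of 2.10 Å for C3-C8 was 0.18 Å too short. For completeness, the new bond to the methyl shows C8-C2 measuring 2.27 Å. Next the proton. The hydroxyl bond starts with O7-H7 measuring 0.97 Å at the reactant end of the path, and at the top of the path the structure has O7-H7 measuring 1.05 Å at the transition state. As to that bond, the forecast of 1.15 Å for O7-H7 was 0.10 Å too long, which counts as a hit. The other side of the proton transfer shows O5-H7 measuring 1.48 Å.

Then the energy. A convention to fix before anything in kcal/mol: what follows is electronic energy at ωB97M-V/def2-TZVP on geometries from B3LYP-D3(BJ)/def2-SVP in the gas phase wherever nothing else is named, with each barrier counted from the minimum at the reactant end of the path. I want the cheaper level and the second functional noted for later use, and they give a barrier of 52.5 kcal/mol in electronic energy above the minimum at the reactant end of the path at B3LYP-D3(BJ)/def2-SVP in the gas phase and a barrier of 59.6 kcal/mol in electronic energy above the minimum at the reactant end of the path at M06-2X/def2-TZVP//B3LYP-D3(BJ)/def2-SVP in the gas phase. The reference number for these notes is a barrier of 59.4 kcal/mol in electronic energy above the minimum at the reactant end of the path at ωB97M-V/def2-TZVP//B3LYP-D3(BJ)/def2-SVP in the gas phase. On the height, the blind forecast of 55.0 kcal/mol for the barrier in electronic energy above the minimum at the reactant end of the path at ωB97M-V/def2-TZVP//B3LYP-D3(BJ)/def2-SVP in the gas phase was 4.4 kcal/mol too low. The calculation also gives a reaction energy of -17.3 kcal/mol in electronic energy between the minima at the two ends of the path at ωB97M-V/def2-TZVP//B3LYP-D3(BJ)/def2-SVP in the gas phase.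

Finally, how far each bond has come at the saddle point. One definition: bond orders are Wiberg bond orders in the IAO basis and charges are IAO charges, at B3LYP-D3(BJ)/def2-SVP. For the methyl, C3-C8 stands at 68% of its change in bond order at the transition state, and C8-C2 stands at 33% of its change in bond order. For the proton, O7-H7 stands at 25% of its change in bond order, and O5-H7 stands at 23% of its change in bond order. On average the four forming and breaking bonds stand at 37% of their change in bond order. Where the saddle point lies on the path: the blind forecast that the transition state would be central does not hold: the saddle point is early.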